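`[H]/[N:3]=[C:9]([C:7](C)=N)/[C:5](O)=[CH:1]\N`

A: The bond to be made is C7-C1, and the bond to be broken is C9-C7. In the reactant `[H]/[N:3]=[C:9]([C:7](C)=N)/[C:5](O)=[CH:1]\N` the carbon C7, which carries a methyl group and an imine nitrogen, hangs on C9. In the product `[H]/N=[C:7](\C)[CH:1](N)[C:5](O)=[C:9]=[NH:3]` that same group hangs on C1, the carbon with the amino group.

B: So the whole imine-bearing carbon moves across, with C5 standing between its old place and its new one. What happens along the chain it leaves?

A: As drawn, C5-C1 drops to a single bond and C5-C9 rises to a double bond. C9 keeps its double bond to N3, so in the product it holds two double bonds in a row. The hydroxyl group stays on C5 throughout.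

B: And the saddle point?

A: Four of the five labelled atoms form a ring there, and C9-N3, a bond that changes only in its computed order, lies outside that ring.

B: How high is the climb, and from where do you count it?

A: The convention comes before any value: energies are given in electronic energy at B3LYP-D3(BJ)/def2-SVP in the gas phase, unless something else is named, and a barrier is counted from the minimum at the reactant end of the path. For this migration the calculation finds an 83.8 kcal/mol barrier in electronic energy above the minimum at the reactant end of the path at B3LYP-D3(BJ)/def2-SVP in the gas phase.

B: And the far end of the path?

A: The two minima are separated by a reaction energy in electronic energy between the minima at the two ends of the path at B3LYP-D3(BJ)/def2-SVP in the gas phase that comes to 29.6 kcal/mol.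

B: The saddle point and both minima were optimised once. What do single points on those geometries give, starting with the level whose name differs only by the dispersion term?

A: There the step has an 84.7 kcal/mol barrier in electronic energy above the minimum at the reactant end of the path at B3LYP/def2-SVP//B3LYP-D3(BJ)/def2-SVP in the gas phase. Set against the geometry's own level, going from B3LYP-D3(BJ)/def2-SVP to B3LYP/def2-SVP//B3LYP-D3(BJ)/def2-SVP, in electronic energy in the gas phase, moves the barrier, counted from the minimum at the reactant end of the path, by 0.9 kcal/mol, which counts as about the same.

B: Its reaction energy?

A: The same single points yield a reaction energy in electronic energy between the minima at the two ends of the path at B3LYP/def2-SVP//B3LYP-D3(BJ)/def2-SVP in the gas phase that comes to 29.5 kcal/mol.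

B: Then the remaining level.

A: On those geometries the migration meets an 82.1 kcal/mol barrier in electronic energy above the minimum at the reactant end of the path at M06-2X/def2-TZVP//B3LYP-D3(BJ)/def2-SVP in the gas phase. For the shift, going from B3LYP-D3(BJ)/def2-SVP to M06-2X/def2-TZVP//B3LYP-D3(BJ)/def2-SVP, in electronic energy in the gas phase, lowers the barrier, counted from the minimum at the reactant end of the path, by 1.7 kcal/mol.

B: And between the two ends?

A: The computed result is a reaction energy in electronic energy between the minima at the two ends of the path at M06-2X/def2-TZVP//B3LYP-D3(BJ)/def2-SVP in the gas phase that comes to 20.3 kcal/mol.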